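Bonds to track in `C[CH:8]1[CH2:6][C:3](=O)[CH2:5]1>>C[CH:8]=[CH2:5].O=[C:3]=[CH2:6]`: C8-C6, C3-C5, C8-C5 and C6-C3. The bonds that change in this step: two carbon-carbon bonds break and two carbon-carbon single bonds become double bonds; the members of its class, steps that start from one molecule, drawn from two public data sets and recomputed here, share this pattern. Membership goes by the changing bonds and by which of them share an atom, not by what else the molecule bears; the largest member has 10 non-hydrogen atoms.

Reading the drawing for my notes: the reactant is a methyl-substituted cyclobutanone, a carbocycle of four atoms that runs C3, C5, C8, C6 and back to C3. C3 is the carbonyl carbon, double-bonded to oxygen, with the methylene carbons C5 and C6 as its ring neighbours. C8 stands across the ring from C3 and bears the methyl group and one hydrogen, while C5 and C6 bear two hydrogens each. C8-C6 breaks and C3-C5 breaks, which cuts the molecule into two fragments. At the saddle point the reacting atoms form a ring of four atoms. C8-C5 rises to a double bond, giving propene, where C8 bears the methyl group and C5 is a methylene end. C6-C3 rises to a double bond, giving ketene, where C3 now bears two double bonds, one to oxygen and one to the methylene carbon C6.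

The geometries come from B3LYP-D3(BJ)/def2-SVP; the barriers, electronic energies in the gas phase, count from the minimum at the reactant end of the path. Between B3LYP/def2-SVP and B3LYP-D3(BJ)/def2-SVP this step's barrier moves by -0.7 kcal/mol: from 47.2 kcal/mol to 46.5 kcal/mol. Eight of ten of the 67 steps of its class computed alike show a move between -1.0 kcal/mol and -0.1 kcal/mol, with a median of -0.5 kcal/mol: this step lies inside that span. In the median the class hardly moves, by -0.5 kcal/mol: what matters is the allowance; what carries over to a next step computed alike is the barrier at B3LYP/def2-SVP plus the class's median, with an allowance of 0.5 kcal/mol, as an estimate of the barrier at B3LYP-D3(BJ)/def2-SVP: eight of ten or more of the counted steps lay inside. Taken as it is, this step's barrier at B3LYP/def2-SVP misses the one at B3LYP-D3(BJ)/def2-SVP by 0.7 kcal/mol; with the median added the sum reads 46.7 kcal/mol and misses by 0.2 kcal/mol: within the allowance. This step is one of the 67 steps counted.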